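The forecaster thought of two azo bridges on seeing the structures, with one bicycle on the left of the arrow and two separate molecules on the right. The step as drawn is `CSC1=[CH:3][C@@H:9]2[N:8]=[N:7][C@@:6]1(C)[N:10]=[N:2]2>>CSc1[c:6](C)[n:7][n:8][cH:9][cH:3]1.[N:2]#[N:10]`.

As drawn, from left to right, this step is a retro-Diels-Alder loss of dinitrogen from the bicyclic adduct of an azine and an alkyne.

Read the left side atom by atom. C6 carries a methyl group and is bonded to N7, to N10 and to the ring carbon that bears the methylthio group. That carbon is joined by a double bond to C3, a methine, and C3 is joined to C9, the bridgehead methine. C9 is bonded to N8 and to N2. The two bridgeheads C6 and C9 are thus linked by three paths: through N7 and N8, through N10 and N2, and through the two alkene carbons. Two bonds break, C6-N10 and N2-C9. N10 and N2 leave as dinitrogen, drawn on the right with a triple bond. What stays behind is a six-membered ring of N7, N8, C9, C3, C6 and the carbon with the methylthio group, and the methyl and methylthio groups sit on neighbouring ring carbons.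

The forecaster reasoned that both fragments would gain a great deal, the small molecule by becoming a triple-bonded diatomic and the ring by becoming aromatic. Such a gain should mean a very exothermic step and a low barrier for a pericyclic process of this kind. The methylthio group should donate into the developing ring system and lower the barrier a little further. The forecaster argued that so large a release of energy would place the transition state early on the path. It pictured both carbon-nitrogen bonds stretched well beyond their normal single-bond length. The forecaster judged C6 to be the more substituted and more electron-rich centre, and it expected C6-N10 to be a bit longer than N2-C9 at the saddle.

Now to the calculation, one breaking bond at a time. The calculation opens with C6-N10 measuring 1.53 Å at the reactant end of the path, and next comes C6-N10 measuring 1.68 Å at the transition state. The forecast of 2.00 Å for C6-N10 is 0.32 Å longer than the calculated value.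

Over on C9 the optimised structures have N2-C9 measuring 1.52 Å at the reactant end of the path, and then N2-C9 measuring 1.68 Å at the transition state. The forecast of 1.95 Å for N2-C9 is 0.27 Å longer than the calculated value. C6-N10 at the transition state, 1.68 Å, and N2-C9, 1.68 Å, are about the same.

Lengths are one measure of a bond and bond orders are another, and the charges are IAO charges and the bond orders are of Wiberg's kind, in the IAO basis, at B3LYP-D3(BJ)/def2-SVP. The two bonds that break show a bond order of 0.71 for C6-N10 at the transition state and a bond order of 0.72 for N2-C9. N10-N2 is drawn double on the left and triple on the right. The leaving unit has a bond order of 2.19 for N10-N2. Around the ring stand a bond order of 1.02 for C6-N7, a bond order of 1.04 for C9-N8 and a bond order of 1.09 for C9-C3. The remaining azo unit has a bond order of 1.83 for N8-N7.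

How far have the two breaking bonds come? C6-N10 stands at 22% of its change in bond order, and N2-C9 stands at 21% of its change in bond order. The two breaking bonds have made 21% of their change in bond order on average. Concerning where the transition state sits on the path, the blind forecast that the transition state would be early holds: the transition state is early. At the transition state, C6-N10 and N2-C9 are about equally far along.

The motion across the saddle comes next. The optimised structure carries a single imaginary frequency of 411i cm-1. C6-N10 makes up 46% of the stretching of the two breaking bonds in the imaginary mode, and N2-C9 makes up 54% of the stretching of the two breaking bonds in the imaginary mode. The path runs in one stage, and along the path N2-C9 and C6-N10 change together.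

That leaves the energies. Unless something else is named, an energy here is an enthalpy at ωB97M-V/def2-TZVP on geometries from B3LYP-D3(BJ)/def2-SVP in the gas phase and a barrier is counted from the minimum at the reactant end of the path. For the step as a whole the calculation arrives at a reaction energy that comes to -63.8 kcal/mol in enthalpy between the minima at the two ends of the path at ωB97M-V/def2-TZVP//B3LYP-D3(BJ)/def2-SVP in the gas phase. The climb out of the bicycle comes out as a 1.2 kcal/mol barrier in enthalpy above the minimum at the reactant end of the path at ωB97M-V/def2-TZVP//B3LYP-D3(BJ)/def2-SVP in the gas phase. The blind forecast of 18.0 kcal/mol for the barrier in enthalpy above the minimum at the reactant end of the path at ωB97M-V/def2-TZVP//B3LYP-D3(BJ)/def2-SVP in the gas phase lies 16.8 kcal/mol over the calculated value.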